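On seeing `C[C@H:1](c1ncco1)[OH:4].COC[CH:6]=[O:3]>>C[C:1](c1ncco1)=[O:4].COC[CH2:6][OH:3]`, the forecaster thought that both hydrogens would cross in one cyclic motion. The drawing itself is easy to read. C1 bears a methyl group, an oxazole ring, the hydroxyl oxygen O4 and H1. C6 is the aldehyde carbon, double-bonded to O3, and it carries a methoxymethyl group. H1 must leave C1 for C6 and H4 must leave O4 for O3, while C1-O4 rises to a double bond and C6-O3 drops to a single bond. The step drawn here, read from left to right, is an uncatalysed transfer of two hydrogens from an alcohol to a carbonyl group. Partner A is `C[C@@H:1]([OH:4])c1ncco1`, which bears C1, O4, H4 and H1, and partner B is `COC[CH:6]=[O:3]`, which bears O3 and C6.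

The forecaster reasoned that two bonds to hydrogen would stretch at once. The forecaster argued that the alcohol oxygen would have to bring its proton across to a weakly basic carbonyl oxygen. The forecaster concluded that those two costs would make up the barrier. The forecaster expected H4 to sit almost midway between the two oxygens. The forecaster also expected the bond from C1 to H1 to be stretched beyond its normal length but not yet severed. The forecaster expected the overall change to run mildly downhill, and it reasoned that the transition state should therefore sit roughly central.

Now to the calculation, starting with the energies. What follows is electronic energy at ωB97M-V/def2-TZVP on geometries from B3LYP-D3(BJ)/def2-SVP in the gas phase, with each barrier counted from the separated molecules, wherever nothing else is named. Comparing the two sides of the step, the calculation has a -5.3 kcal/mol reaction energy at ωB97M-V/def2-TZVP//B3LYP-D3(BJ)/def2-SVP in the gas phase, in electronic energy, between the separate, relaxed molecules of the two sides. A first figure for the climb is a 17.4 kcal/mol barrier at B3LYP-D3(BJ)/def2-SVP in the gas phase, in electronic energy, above the separated molecules. That figure can be split into what the partners pay and what they get back. The 43.9 kcal/mol of electronic energy to distort partner A, the 14.4 kcal/mol of electronic energy to distort partner B and the electronic interaction energy of -40.9 kcal/mol between them add up to the barrier of 17.4 kcal/mol in electronic energy above the separated molecules at B3LYP-D3(BJ)/def2-SVP in the gas phase. The electronic distortion energy of partner A at B3LYP-D3(BJ)/def2-SVP in the gas phase, 43.9 kcal/mol, is larger than that of partner B, 14.4 kcal/mol. A second figure for the climb is a 27.1 kcal/mol barrier at ωB97M-V/def2-TZVP//B3LYP-D3(BJ)/def2-SVP in the gas phase, in electronic energy, above the separated molecules. The blind forecast of 32.0 kcal/mol for the barrier in electronic energy above the separated molecules at ωB97M-V/def2-TZVP//B3LYP-D3(BJ)/def2-SVP in the gas phase turned out 4.9 kcal/mol too high.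

Next comes the geometry, the part a bench chemist can picture. The optimised transition state has a single imaginary frequency of 1418i cm-1. The hydroxyl hydrogen starts out with an O4-H4 distance of 0.97 Å at the reactant end of the path and reaches an O4-H4 distance of 1.15 Å at the transition state. H4 ends up on O3 with an H4-O3 distance of 0.97 Å at the product end of the path, and the hydrogen in flight shows an H4-O3 distance of 1.24 Å at the transition state. The forecast of 1.20 Å for H4-O3 turned out 0.04 Å too short, which counts as a hit. On the carbon side, H1 begins on C1 with an H1-C1 distance of 1.11 Å at the reactant end of the path, and the stretched bond shows an H1-C1 distance of 1.37 Å at the transition state. The forecast of 1.35 Å for H1-C1 turned out 0.02 Å too short, which counts as a hit. At the other side of H1 stands an H1-C6 distance of 1.32 Å, and the bond ends up with an H1-C6 distance of 1.11 Å at the product end of the path.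

Lengths tell only part of the story, and bond orders and charges fill in the rest. The charges are IAO charges and the bond orders are of Wiberg's kind, in the IAO basis, at B3LYP-D3(BJ)/def2-SVP. The two bonds being given up show an H1-C1 bond order of 0.43 at the transition state and an O4-H4 bond order of 0.49. The two being made show an H1-C6 bond order of 0.47 and an H4-O3 bond order of 0.38. The two carbon-oxygen bonds stand at a C1-O4 bond order of 1.26 and a C6-O3 bond order of 1.33.

Which way does charge run? The gap from the HOMO of partner B to the LUMO of partner A at B3LYP-D3(BJ)/def2-SVP, 6.8 eV, is larger than the gap from the HOMO of partner A to the LUMO of partner B at B3LYP-D3(BJ)/def2-SVP, 6.0 eV. Between the two molecules, partner A has given up 0.23 e of charge at the transition state, and partner B has taken up 0.23 e of charge at the transition state. The alcohol carbon goes with a charge of 0.10 e on C1 at the reactant end of the path and a charge of 0.26 e on C1 at the transition state. The aldehyde carbon goes with a charge of 0.28 e on C6 at the reactant end of the path and a charge of 0.13 e on C6 at the transition state.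

How far has each hydrogen travelled? H1-C1 and H1-C6 are about equally far along at the transition state, and H4-O3 and O4-H4 are about equally far along at the transition state. On average the four forming and breaking bonds stand at 47% of their change in bond order at the transition state. The blind forecast that the transition state would be central holds: this is a central transition state.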